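`C[C:3]1(C)[C:5](=O)[O:2][C@@H:7]1C1CCC1`

Four bonds are at issue, C3-C7, O2-C5, C3-C5 and C7-O2, in the reaction `C[C:3]1(C)[C:5](=O)[O:2][C@@H:7]1C1CCC1>>C[C:3](C)=[C:5]=O.C1CC([CH:7]=[O:2])C1`.

The step drawn here, read from left to right, is a [2+2] cycloreversion of a beta-lactone to a ketene and a carbonyl compound.

What is the starting molecule? It is `C[C:3]1(C)[C:5](=O)[O:2][C@@H:7]1C1CCC1`, with a four-membered ring that runs from C3 to C5, from C5 to O2, from O2 to C7 and from C7 back to C3. C5 is the carbonyl carbon of the lactone, and its carbonyl oxygen stands outside the ring. O2 is the ring oxygen, with single bonds to C5 and C7.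

What sits on the ring carbons? C3 bears two methyl groups and no hydrogen. C7 bears one hydrogen and a cyclobutyl group, a second four-membered ring, whose bonds are outside the change. C7 is the one stereocentre drawn in the molecule.

Which bonds are lost? C3-C7 breaks, and O2-C5 breaks. These two ring bonds share no atom, and the ring comes apart into two molecules. One holds C3, C5 and the carbonyl oxygen; the other holds C7 and O2.

What is new in the two products? C3-C5 rises to a double bond, and C7-O2 rises to a double bond. In the ketene `C[C:3](C)=[C:5]=O`, C5 now has a double bond on each side, and C3 bears its two methyl groups and that double bond. In the aldehyde `[O:2]=[CH:7]C1CCC1`, C7 bears its hydrogen, the cyclobutyl group and the double bond to O2, and it is a stereocentre no longer.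

The geometries come from B3LYP-D3(BJ)/def2-SVP; the barriers, electronic energies in the gas phase, count from the reactant at its lowest located minimum.

+5.1 kcal/mol: by so much this step's barrier moves from B3LYP-D3(BJ)/def2-SVP, 57.0 kcal/mol, to ωB97M-V/def2-TZVP, 62.1 kcal/mol.

The 161 steps of its class computed alike show +5.4 kcal/mol in the median for that change, eight of ten between +3.5 kcal/mol and +7.9 kcal/mol: this step lies inside that span.

The barrier at B3LYP-D3(BJ)/def2-SVP with the class's median added came within 2.5 kcal/mol of the barrier at ωB97M-V/def2-TZVP in eight of ten or more of these steps: allow for as much on a next step of the class.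

For this step the sum is 62.4 kcal/mol and the barrier at ωB97M-V/def2-TZVP 62.1 kcal/mol: 0.3 kcal/mol apart, within the allowance.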